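`C/[N:3]=[N+:7](\C)[N-:1]C(=O)CC#N.C[C:4]#[CH:5]>>C[N:3]1[N:7](C)[N:1](C(=O)CC#N)[CH:5]=[C:4]1C`

`C/[N:3]=[N+:7](\C)[N-:1]C(=O)CC#N.Cl[C:4]#[CH:5]>>C[N:3]1[N:7](C)[N:1](C(=O)CC#N)[CH:5]=[C:4]1Cl`

Each of the two reactions drawn here, read from left to right, is a 1,3-dipolar cycloaddition of an azimine to an alkyne.

One thing separates the two drawings: the group on C4 of the alkyne, which is a methyl group in the methyl member and a chlorine atom in the chloro member. The alkyne is propyne in the methyl member and chloroethyne in the chloro member; in each, C5 is the terminal carbon and carries one hydrogen. The other partner is the same azimine in both, a chain of three nitrogens, N3, N7 and N1. N3 carries a methyl group and is double-bonded to N7. N7 carries a second methyl group and the formal positive charge. N1 carries the formal negative charge and a cyanoacetyl group, attached through its carbonyl carbon. In both members two bonds form, N3-C4 and N1-C5, and no bond breaks as drawn. N3-N7 drops to a single bond, and C4-C5 goes from a triple bond to a double bond. The changed group therefore sits directly on an atom that gains a bond. Each product is an uncharged five-membered ring running N3, N7, N1, C5, C4, with the methyl group or the chlorine atom still on C4.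

The numbers compared are electronic energies in the gas phase; the geometries come from B3LYP-D3(BJ)/def2-SVP for both levels; no lower barrier is named where the two lie within 1.0 kcal/mol; a barrier means, for both members, the height above the separated molecules. At B3LYP-D3(BJ)/def2-SVP the calculation gives 7.9 kcal/mol for the methyl member and 5.9 kcal/mol for the chloro member: the two lie 2.0 kcal/mol apart, and the chloro member has the lower barrier. The methyl member comes to a barrier of 12.4 kcal/mol at B3LYP-D3(BJ)/def2-TZVP, the chloro member to one of 10.5 kcal/mol, a gap of 1.9 kcal/mol with the chloro member as the lower. The methyl member's barrier moves by +4.5 kcal/mol from B3LYP-D3(BJ)/def2-SVP to B3LYP-D3(BJ)/def2-TZVP, the chloro member's by +4.6 kcal/mol; the chloro member's barrier less the methyl member's makes a gap of -2.0 kcal/mol before the change and of -1.9 kcal/mol after, a move of 0.1 kcal/mol. Among 532 counted pairs that 359 reactions of the class form, a single barrier moves by a median of 5.1 kcal/mol, the gap of a pair by a median of 0.6 kcal/mol, signs left aside; eight of ten gaps keep within 1.4 kcal/mol; 355 of the pairs have a gap that is called at B3LYP-D3(BJ)/def2-SVP: at B3LYP-D3(BJ)/def2-TZVP the order is kept in 311 of these, turned round in none and too close to call in 44; the count holds this pair too. As for a further pair of this class, the gap at B3LYP-D3(BJ)/def2-TZVP is usually found within 1.4 kcal/mol of the gap at B3LYP-D3(BJ)/def2-SVP; against a gap's 0.6 kcal/mol, a barrier's own median move is 5.1 kcal/mol: twice as much or more; the 1.4 kcal/mol comes from the spread of the gaps' moves and holds nothing of the error of either level. With 0.1 kcal/mol, the move of this pair's gap lies within the 1.4 kcal/mol that eight of ten keep; the order of the two holds, with the chloro member the lower at B3LYP-D3(BJ)/def2-SVP as at B3LYP-D3(BJ)/def2-TZVP.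

How often such an estimate holds was counted on some computed cases of the class; for further cases it may hold less often.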